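Two bonds have to break in `CC[n:2]1[n:9][c:5](C)[o:8][c:3]1=O>>CC[N-:2][N+:9]#[C:5]C.O=[C:3]=[O:8]`: C5-O8 and N2-C3. The step drawn here, read from left to right, is a loss of carbon dioxide from a 1,3,4-oxadiazol-2(3H)-one to a nitrile imine. Start from the drawing and take nothing else on trust. The reactant is a ring of five atoms: N2, N9, C5, O8 and C3. N2 carries the ethyl group, C5 the methyl group, and C3 a carbonyl oxygen outside the ring. The two bonds that break share no atom: C3-O8 lies between them on one side, and N9 on the other. Cut both, and the ring falls into two fragments. One holds C3, O8 and the carbonyl oxygen: that is carbon dioxide, and C3-O8 rises to a double bond. The other holds N2, N9 and C5, drawn with a triple bond between N9 and C5, a positive charge on N9 and a negative charge on N2. The drawing says nothing on what either bond does on the way, or on the cost. So the path has to be followed.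

First the convention: what follows is electronic energy at B3LYP-D3(BJ)/def2-SVP in the gas phase wherever nothing else is named, with each barrier counted from the minimum at the reactant end of the path. Charges are IAO charges and bond orders are Wiberg bond orders in the IAO basis. The path has a single stage. How long is C5-O8 on the climb, and how long N2-C3? 2% into the stretch of the path in which the bonds change, the electronic energy at B3LYP-D3(BJ)/def2-SVP in the gas phase stands at 11.4 kcal/mol above the minimum at the reactant end of the path; C5-O8 is 1.51 Å long (bond order 0.95), N2-C3 is 1.38 Å long (1.11).

C5 and O8 are the atoms to watch; so are N2 and C3. Where does the transition state lie? The transition state lies at 53% of the stretch of the path in which the bonds change. How far has the bond order of the two breaking bonds moved at that spot? The two breaking bonds have made 69% of their change in bond order at the transition state, on average: by that measure (under 40% early, over 60% late) it is late; where it lies on the way, in per cent of the stretch, is another measure. And how high is the climb to it? The calculation puts the climb at a 54.9 kcal/mol barrier in electronic energy above the minimum at the reactant end of the path at B3LYP-D3(BJ)/def2-SVP in the gas phase. Beside it stands a 59.9 kcal/mol barrier in electronic energy above the minimum at the reactant end of the path at ωB97M-V/def2-TZVP//B3LYP-D3(BJ)/def2-SVP in the gas phase.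

Watch O8 and N2 again. What remains of C5-O8 and N2-C3 in the middle of the stretch? 50% into the stretch of the path in which the bonds change, the electronic energy at B3LYP-D3(BJ)/def2-SVP in the gas phase stands at 54.9 kcal/mol above the minimum at the reactant end of the path; C5-O8 is 2.44 Å long (bond order 0.13), N2-C3 is 1.64 Å long (0.65). The point at 50% of that stretch is not the path's end: its energy stands 11.0 kcal/mol above the minimum at the product end of the path. The calculation gives a reaction energy in electronic energy between the minima at the two ends of the path at B3LYP-D3(BJ)/def2-SVP in the gas phase that comes to 43.9 kcal/mol.

Do C5-O8 and N2-C3 change together or one after the other? Along the path N2-C3 lags behind C5-O8. Does either bond stand further along at the transition state itself? At the transition state, C5-O8 is further along than N2-C3. At which point does each bond reach its midway mark? C5-O8 is half changed at 27% of the stretch of the path in which the bonds change, and N2-C3 is half changed at 55% of that stretch.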